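`CC(=O)/[CH:7]=[N+:8](/C)[O-:2].O=C/[CH:1]=[CH:5]/C(F)(F)F`

Which bonds have to be made and broken at C7, N8, O2, C1 and C5 is read from the drawn reaction `CC(=O)/[CH:7]=[N+:8](/C)[O-:2].O=C/[CH:1]=[CH:5]/C(F)(F)F>>CC(=O)[C@@H:7]1[N:8](C)[O:2][C@@H:1](C=O)[C@@H:5]1C(F)(F)F`. As drawn, from left to right, this step is a 1,3-dipolar cycloaddition of a nitrone to an alkene. C7-C5 forms between the carbon bearing the acetyl group and the carbon bearing the trifluoromethyl group, and O2-C1 forms between the nitrone oxygen and the carbon bearing the formyl group. C7-N8 and C5-C1, both drawn double, each drop to a single bond. In the nitrone, C7 carries one hydrogen and the acetyl group, and N8 carries a methyl group and O2. N8 bears the formal positive charge and O2 the formal negative charge, and C7 and O2 are the two ends of the unit, with N8 between them. In the alkene, C1 carries one hydrogen and the formyl group, and C5 carries one hydrogen and the trifluoromethyl group; these two groups stand trans across the double bond as drawn. The product is a neutral isoxazolidine, a saturated ring of five atoms: C7, N8, O2, C1 and C5. Its drawing defines the configuration at the three adjacent ring carbons C7, C5 and C1. The transition state is endo, with the formyl group as reference group, and the reacting atoms at that saddle point form a ring of five atoms. A solvent model enters by single points alone, on the geometries optimised in the gas phase; barriers are heights above the separated molecules; the barriers told here are electronic energies, all at B3LYP-D3(BJ)/def2-SVP. From the gas phase to a conductor-like polarizable continuum model of toluene this step's barrier goes from 3.1 kcal/mol to 5.0 kcal/mol: a change of +1.9 kcal/mol. Across the 489 steps counted in this class, the median of the shifts is +1.6 kcal/mol, and +0.9 kcal/mol to +2.4 kcal/mol is the span of eight in ten; this step is one of the counted; it lies within that span. With a further step of the class in view, its barrier in the gas phase plus 1.6 kcal/mol stands for the one in the conductor-like model of toluene, in most cases within 0.8 kcal/mol, the farthest that the span runs from its median; the margin is on the shift alone, not on how true the continuum model is. Carried out on this step, the rule gives 3.1 kcal/mol plus 1.6 kcal/mol, that is 4.7 kcal/mol, while the conductor-like model of toluene gives 5.0 kcal/mol, and that leaves 0.3 kcal/mol, inside the margin; the barrier in the gas phase, left as it is, lies 1.9 kcal/mol from the value computed in the conductor-like model of toluene.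

How often such an estimate holds was counted on some computed cases of the class; for further cases it may hold less often.

With the geometries unchanged, a better level, ωB97M-V/def2-TZVP, gives this step a gas-phase barrier of 10.1 kcal/mol.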